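`F/[CH:7]=[CH:5]/[CH:6]=[CH2:1].CC(C)[CH:2]=[O:9]>>CC(C)[C@@H:2]1[C@@H:7](F)[CH:5]=[CH:6][CH2:1][O:9]1`

`F/[CH:7]=[CH:5]/[CH:6]=[CH2:1].C1CC1[CH:2]=[O:9]>>F[C@H:7]1[CH:5]=[CH:6][CH2:1][O:9][C@@H:2]1C1CC1`

Taken from left to right as drawn, the one reaction is a hetero-Diels-Alder reaction of a diene with a heterodienophile and so is the other.

The one change between the two structures is the group on C2: an isopropyl group in the isopropyl member, a cyclopropyl group in the cyclopropyl member. The left-hand side of each reaction holds two molecules. One is the diene, a chain of four carbons in the order C7, C5, C6, C1, with double bonds C7-C5 and C6-C1, fluorine on C7 and a methylene end at C1. The other is an aldehyde, with its carbon C2 double-bonded to O9. The right-hand side of each reaction holds one molecule, a six-membered ring of C2, C7, C5, C6, C1 and O9. Two bonds are new there: C7-C2 forms, and C1-O9 forms. C7-C5, C6-C1 and C2-O9 each drop to a single bond, and C5-C6 rises to a double bond. The changed group sits directly on C2, an atom whose bonds change. On the left-hand side it is attached to the aldehyde carbon; on the right-hand side it is attached to a ring carbon bonded to both O9 and C7.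

For both members the reaction energy is taken between the separate, relaxed molecules of the two sides, right-hand side less left-hand side; which member has the lower, that is the more negative, reaction energy is said only for differences above 1.0 kcal/mol; what is compared throughout is the electronic reaction energy at B3LYP-D3(BJ)/def2-SVP; reactants and products keep their gas-phase structures, and the solvent model is applied to these in a single-point calculation.

The isopropyl member has a reaction energy of -25.8 kcal/mol in the gas phase, the cyclopropyl member one of -23.5 kcal/mol, so that the isopropyl member lies 2.3 kcal/mol lower.

In a conductor-like polarizable continuum model of acetonitrile, -23.2 kcal/mol is computed as the reaction energy of the isopropyl member, -20.8 kcal/mol as that of the cyclopropyl member: a difference of 2.4 kcal/mol, and the isopropyl member lies lower.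

The cyclopropyl member's reaction energy less the isopropyl member's equals the energy of an exchange on paper, in which the cyclopropyl member's reaction runs forwards and the isopropyl member's backwards.

Between the gas phase and the conductor-like model of acetonitrile the shifts in reaction energy are +2.6 kcal/mol for the isopropyl member, +2.7 kcal/mol for the cyclopropyl member; with its sign, the difference is +2.3 kcal/mol before and +2.4 kcal/mol after the change, 0.1 kcal/mol apart.

From 470 reactions of this class 479 pairs were formed and counted: the median sizes are 2.1 kcal/mol for the shift of a reaction energy and 0.6 kcal/mol for the change of a difference; in eight pairs out of ten the change stays at 1.3 kcal/mol or less; ranking is possible in the gas phase for 337 pairs: in the conductor-like model of acetonitrile the ranking comes out the same in 318, opposite in 1, too close to call in 18; this pair is part of that count.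

In the case of one more pair from this class, carry the difference in the gas phase over unchanged; eight times out of ten the difference in the conductor-like model of acetonitrile lies within 1.3 kcal/mol of that; in 318 of the 337 ranked pairs the lower member stays the same; one reaction energy alone shifts by 2.1 kcal/mol in the median, at least double the 0.6 kcal/mol of a difference; agreement between the two settings is counted; the accuracy of the continuum model is a separate matter.

This pair's own difference changes by 0.1 kcal/mol between the two settings, within the rule's 1.3 kcal/mol; and the isopropyl member keeps the lower reaction energy from the gas phase to the conductor-like model of acetonitrile.

How often such an estimate holds was counted on some computed cases of the class; for further cases it may hold less often.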